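The bonds to be made and broken are read from the atom labels of `C[C@@H:8]1[O:2][C:4](=O)[CH2:3][CH:7]=[C:5]1C1CC1>>C/[CH:8]=[C:5](/C1CC1)[CH:7]=[CH2:3].O=[C:4]=[O:2]`. The step drawn here, read from left to right, is a retro-hetero-Diels-Alder loss of carbon dioxide from a 3,6-dihydro-2-pyranone to a diene.

The reactant `C[C@@H:8]1[O:2][C:4](=O)[CH2:3][CH:7]=[C:5]1C1CC1` is a six-membered ring; going round it, the ring atoms are C8, O2, C4, C3, C7 and C5. C4 is the carbonyl carbon of a cyclic ester: it bears an oxygen outside the ring and is joined by single bonds to O2 and C3. O2 is the ring oxygen, with single bonds to C4 and C8. C3 is a methylene group between C4 and C7. C7 bears one hydrogen and is double-bonded to C5. C5 carries a cyclopropyl group and is joined by a single bond to C8. C8 is a stereocentre, with a methyl group and one hydrogen as its two substituents outside the ring.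

Two bonds of the ring break: the carbon-carbon bond C3-C4 and the carbon-oxygen bond C8-O2. These two cuts divide the ring into two parts, one holding O2 and C4, the other the chain of four carbons C3, C7, C5 and C8. In the first part, O2-C4 rises to a double bond. In the chain, C3-C7 rises to a double bond, C5-C8 rises to a double bond, and C7-C5 drops to a single bond.

The products are the diene `[CH2:3]=[CH:7]/[C:5](=[CH:8]\C)C1CC1` and carbon dioxide, `O=[C:4]=[O:2]`. The diene has a terminal methylene group at C3 and has lost the stereocentre at C8, and as drawn its methyl group stands cis to C7 across the new double bond at C8. C4 now bears two double bonds to oxygen.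

Both barriers count from the reactant at its lowest located minimum, at B3LYP-D3(BJ)/def2-SVP, with geometries and harmonic frequencies of that level, as an ideal gas at 298.15 K and 1 atm; in this class one molecule passes through the saddle point. The Gibbs free energy of activation is the electronic barrier plus the changes in zero-point energy and thermal enthalpy, plus the entropy term, which is minus the temperature times the change in entropy. This reaction's barrier: 45.0 kcal/mol in electronic energy, 42.1 kcal/mol in free energy; the correction is -2.9 kcal/mol. The entropy term alone comes to -0.4 kcal/mol: a single molecule keeps its translation and nearly all its rotation on the way to the saddle point. Four in five of 491 counted reactions of the class show a correction from -2.9 kcal/mol to -1.4 kcal/mol, median -2.2 kcal/mol; here it lies at the lower end of that range. Among these reactions a correction of -2.2 kcal/mol brought the electronic barrier to the one in free energy, within a margin of 0.8 kcal/mol, in at least four cases in five. 45.0 kcal/mol less 2.2 kcal/mol leaves 42.8 kcal/mol; computed: 42.1 kcal/mol; the gap, 0.7 kcal/mol, lies inside the margin.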